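In the sulfine `CC(C)/[CH:8]=[S+:7]/[O-:6]`, an isopropyl group and one hydrogen sit on C8, which is doubly bonded to S7; S7 carries a formal positive charge and bears O6, which carries a formal negative charge. In the alkene `[CH2:4]=[CH:3]C(F)(F)F`, the trifluoromethyl group and one hydrogen sit on C3, and C4 is a methylene end. The reaction as drawn is `CC(C)/[CH:8]=[S+:7]/[O-:6].FC(F)(F)[CH:3]=[CH2:4]>>CC(C)[C@@H:8]1[S:7][O:6][CH2:4][C@H:3]1C(F)(F)F`. The step drawn here, read from left to right, is a 1,3-dipolar cycloaddition of a sulfine (a thiocarbonyl oxide) to an alkene. This sulfine has two forms, and this step starts from the one with the larger group on carbon across from the oxygen; its barrier and reaction energy count from that form alone. Two bonds form, each joining one end of the sulfine to one end of the alkene: C8-C3 links the two substituted carbons, and O6-C4 links the oxygen to the methylene end. C8-S7 drops to a single bond, and C3-C4 drops to a single bond. The product `CC(C)[C@@H:8]1[S:7][O:6][CH2:4][C@H:3]1C(F)(F)F` is a ring of five atoms, running C8, S7, O6, C4, C3, and it carries no formal charges. In this product, C8 and C3 are neighbouring stereocentres, each drawn with a defined configuration. At the saddle point the step is exo, the reference group being the trifluoromethyl group. Barriers are heights above the separated molecules; barriers are told in electronic energy, at B3LYP-D3(BJ)/def2-SVP; the structures are the gas-phase ones throughout, and a solvent model is laid on them in single-point calculations. The barrier of this step is 6.9 kcal/mol in the gas phase, 9.8 kcal/mol in a conductor-like polarizable continuum model of acetonitrile: the change of medium shifts the barrier by +2.9 kcal/mol. Taking the 492 counted steps of the class together, eight of ten shifts lie from +1.2 kcal/mol to +3.6 kcal/mol, around a median of +2.5 kcal/mol; this step belongs to those counted and lies within that span. For a further step that belongs to this class, the estimate of the barrier in the conductor-like model of acetonitrile is the value in the gas phase plus 2.5 kcal/mol; that estimate has a margin of 1.3 kcal/mol, the span's greatest distance from the median; such a margin leaves the continuum model's own error aside; the margin of this class is larger than half of its median shift (1.3 kcal/mol against 2.5 kcal/mol): in eight of ten counted steps the barrier shifts the same way, by +1.2 kcal/mol at one end and +3.6 kcal/mol at the other. Worked through for this step, 6.9 kcal/mol plus 2.5 kcal/mol equals 9.4 kcal/mol; the barrier computed in the conductor-like model of acetonitrile is 9.8 kcal/mol; the two lie 0.4 kcal/mol apart, inside the margin; with nothing added the gap would be 2.9 kcal/mol. Oxidised sulfur needs a larger basis than def2-SVP. With the geometries unchanged, a better level, ωB97M-V/def2-TZVP, gives this step a gas-phase barrier of 19.0 kcal/mol.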